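The reactant end of the path holds a four-membered ring with one nitrogen atom in it, every bond standing as drawn in `C[C@@:8]1(C2CCCC2)[CH2:4][CH:9]=[N:7]1`. C8 carries a methyl group and a cyclopentyl group, and it is bonded to the methylene carbon C4 and to N7. C4 is bonded to C9, which carries one hydrogen, and C9 is joined to N7 by the double bond of the ring. Written with the open-chain product on the right, the step reads `C[C@@:8]1(C2CCCC2)[CH2:4][CH:9]=[N:7]1>>C/[C:8](C1CCCC1)=[N:7]\[CH:9]=[CH2:4]`. As drawn, from left to right, this step is a four-electron ring opening of a 1-azetine. In the product C8 keeps its methyl and cyclopentyl groups, and a chain runs from C8 through N7 and C9 to C4, which ends it as a methylene group.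

Reading the two sides against each other gives the bonds that change. C4-C8 breaks. C9-N7 drops to a single bond. N7-C8 rises to a double bond, and C4-C9 rises to a double bond. C4-C8 is the one bond of the four that is lost from the drawing.

Throughout, by bond order is meant the Wiberg bond order in the IAO basis. For the energies, unless something else is named, barriers are counted from the minimum at the reactant end of the path and given in electronic energy, in the gas phase, at B3LYP-D3(BJ)/def2-SVP. The bond to look at along the path is C4-C8, the ring bond between C8 and the methylene carbon. 3% into the stretch of the path in which the bonds change, the electronic energy at B3LYP-D3(BJ)/def2-SVP in the gas phase stands at 13.0 kcal/mol above the minimum at the reactant end of the path; C4-C8 is 1.78 Å long (bond order 0.90). Along the path the bonds change in one stage.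

How far along the stretch does C4-C8 make its change? C4-C8 has made half of its change by 47% of the stretch of the path in which the bonds change. Where does the transition state lie? The transition state lies at 46% of that stretch. How high does that point stand? The climb comes out as a 33.5 kcal/mol barrier in electronic energy above the minimum at the reactant end of the path at B3LYP-D3(BJ)/def2-SVP in the gas phase, placed beside a 37.6 kcal/mol barrier in electronic energy above the minimum at the reactant end of the path at ωB97M-V/def2-TZVP//B3LYP-D3(BJ)/def2-SVP in the gas phase. How far has the bond change come there? Judged by how far the bond change has come at the transition state, 49% (under 40% early, over 60% late), the transition state is central; the per cent of the stretch says where it lies on the way, which is another measure.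

The atoms to look at here are C8 and C4. 74% into the stretch of the path in which the bonds change, the electronic energy at B3LYP-D3(BJ)/def2-SVP in the gas phase stands at 24.8 kcal/mol above the minimum at the reactant end of the path; C4-C8 is 2.40 Å long (bond order 0.19). The path goes on beyond the point at 74% of that stretch: the energy there is still 34.2 kcal/mol above the minimum at the product end of the path. The step as a whole comes to a -9.4 kcal/mol reaction energy in electronic energy between the minima at the two ends of the path at B3LYP-D3(BJ)/def2-SVP in the gas phase.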